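In the step `CC(=O)[N-:5][N+:9](C)=[CH2:1].C[Se][CH:8]=[CH2:7]>>C[Se][C@H:8]1[N:5](C(C)=O)[N:9](C)[CH2:1][CH2:7]1`, the bonds to be made are C1-C7 and N5-C8. Two bonds form, and the drawing shows none that breaks. On the way to the product, C1-N9 drops to a single bond, and C7-C8 drops to a single bond.

The molecule `[CH2:1]=[N+:9](C)[N-:5]C(C)=O` has a formal negative charge on N5, which also bears the acetyl group, and a formal positive charge on N9, which bears a methyl group and is doubly bonded to the methylene carbon C1. In `[CH2:7]=[CH:8][Se]C`, the double bond joins the terminal methylene carbon C7 to C8, and C8 carries the methylseleno group. C7 is joined to C1 and C8 to N5, so a five-membered ring closes through N9 in `C[Se][C@@H:8]1[CH2:7][CH2:1][N:9](C)[N:5]1C(C)=O`, with the methylseleno group on the ring carbon next to N5. Both formal charges are gone in the product.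

The step drawn here, read from left to right, is a 1,3-dipolar cycloaddition of an azomethine imine to an alkene.

The geometries come from B3LYP-D3(BJ)/def2-SVP: the saddle point and the minima on both sides were optimised at that level, and every other level in this discussion is a single point on those geometries. The saddle point has the endo shape, with methylseleno as the reference group.

Three questions stay open. How high is the barrier at the geometry's own level? What do the other levels give for this saddle point? And how far does each of them stand from the opening figure?

What follows is electronic energy at B3LYP-D3(BJ)/def2-SVP in the gas phase, with each barrier counted from the separated molecules, wherever nothing else is named.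

For the passage through the saddle point, the calculation gives a 3.9 kcal/mol barrier at B3LYP-D3(BJ)/def2-SVP in the gas phase, in electronic energy, above the separated molecules. Across the whole step from left to right there is a -49.5 kcal/mol reaction energy at B3LYP-D3(BJ)/def2-SVP in the gas phase, in electronic energy, between the separate, relaxed molecules of the two sides.

The next level in line brings a 5.5 kcal/mol barrier at M06-2X/6-31G(d)//B3LYP-D3(BJ)/def2-SVP in the gas phase, in electronic energy, above the separated molecules. With B3LYP-D3(BJ)/def2-SVP as the reference, M06-2X/6-31G(d)//B3LYP-D3(BJ)/def2-SVP gives a barrier, counted from the separated molecules, that is 1.6 kcal/mol higher, in electronic energy in the gas phase. Across the whole step it has a -55.4 kcal/mol reaction energy at M06-2X/6-31G(d)//B3LYP-D3(BJ)/def2-SVP in the gas phase, in electronic energy, between the separate, relaxed molecules of the two sides.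

The remaining level brings a 9.0 kcal/mol barrier at ωB97M-V/def2-TZVP//B3LYP-D3(BJ)/def2-SVP in the gas phase, in electronic energy, above the separated molecules. With B3LYP-D3(BJ)/def2-SVP as the reference, ωB97M-V/def2-TZVP//B3LYP-D3(BJ)/def2-SVP gives a barrier, counted from the separated molecules, that is 5.1 kcal/mol higher, in electronic energy in the gas phase. Across the whole step it has a -50.3 kcal/mol reaction energy at ωB97M-V/def2-TZVP//B3LYP-D3(BJ)/def2-SVP in the gas phase, in electronic energy, between the separate, relaxed molecules of the two sides.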